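The ring of atoms in which the bonds change comes from the two molecules of `C/[N:1]=[N+:9](\C)[N-:5]c1c(F)c(F)c(F)c(F)c1F.Br[C:8]#[CH:4]>>C[N:1]1[N:9](C)[N:5](c2c(F)c(F)c(F)c(F)c2F)[C:8](Br)=[CH:4]1`: at the saddle point it has five members, N1, N9, N5, C8 and C4. The step drawn here, read from left to right, is a 1,3-dipolar cycloaddition of an azimine to an alkyne.

The azimine is an open chain of three nitrogen atoms. N1 at one end bears a methyl group and is joined by a double bond to the central N9, which carries a second methyl group and the formal positive charge. N9 is joined by a single bond to N5 at the other end of the chain. N5 carries the formal negative charge and a pentafluorophenyl group: a benzene ring attached to N5 through one carbon, with a fluorine on each of the other five ring carbons. The alkyne is bromoethyne, two carbon atoms joined by a triple bond, with the bromine atom on C8 and the hydrogen atom on C4.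

The labels pair the ends of the two molecules: N1 with C4, and N5 with C8. Two bonds form, N1-C4 and N5-C8. N1-N9 drops to a single bond, and C4-C8 drops to a double bond. N9-N5 is drawn as a single bond on both sides of the arrow.

The product holds a new ring of five atoms, with three nitrogen atoms in a row and two carbon atoms. N1 now bears its methyl group and C4, N5 bears the pentafluorophenyl group and C8, and C8 keeps the bromine atom beside the new double bond to C4, which keeps its hydrogen atom. The drawn product is neutral at every atom.

In this class two molecules meet at the saddle point; level, geometries and harmonic frequencies: B3LYP-D3(BJ)/def2-SVP, gas phase; both barriers count from the separated molecules. Zero-point energy is what a molecule's vibrations keep at absolute zero; a barrier takes in its change from starting point to saddle point. The barrier goes from 11.8 kcal/mol in electronic energy to 12.6 kcal/mol with zero-point energy: by +0.8 kcal/mol. Over 338 counted reactions of the class: a median of +1.0 kcal/mol, +0.7 kcal/mol to +1.3 kcal/mol for four in five. A margin of 0.3 kcal/mol around the electronic barrier plus 1.0 kcal/mol took in at least four in five of these reactions: keep it for a further reaction. For this reaction the sum is 12.8 kcal/mol, the computed barrier 12.6 kcal/mol: a gap of 0.2 kcal/mol, inside the margin.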